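What has to be made and broken in `C[C:2]#[N+:4][CH-:8]/[C:1](C)=[C:3](/c1cccnc1)[CH3:6]>>C/[CH:2]=[N:4]/[CH:8]=[C:1](/C)[C:3](c1cccnc1)=[CH2:6]`?

The bond to make is H6-C2, and the bond to break is H6-C6. As drawn, from left to right, this step is a [1,6] shift of hydrogen from a methyl group, cis to the dipole on the far carbon of the vinyl group, to the nitrile carbon of a C-vinyl nitrile ylide, giving a 2-azatriene.

Start with the structure on the left. C2 carries a methyl group and is joined by a triple bond to N4, which bears the formal positive charge. N4 is bonded to C8, which bears the formal negative charge and one hydrogen. C8 is bonded to C1, which carries a methyl group of its own, and C1 is joined by a double bond to C3. C3 carries a pyridyl ring and also C6, a methyl carbon with three hydrogens, H6 among them.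

Now look at the structure on the right, which has no formal charges. C2 and N4 are joined by a double bond there. C3-C1 drops to a single bond. C1-C8 rises to a double bond, and C6-C3 rises to a double bond as well. C6 bears two hydrogens in the product, a methylene end on C3.

The geometries are those optimised in the gas phase, and a solvent model enters by single-point energies on them; every barrier is taken from the reactant at its lowest located minimum; one level serves throughout, B3LYP-D3(BJ)/def2-SVP, and the energies are electronic. For this step a barrier of 12.4 kcal/mol in a conductor-like polarizable continuum model of acetonitrile stands beside one of 13.1 kcal/mol in the SMD (solvation model based on density) continuum model of acetonitrile: a change of +0.7 kcal/mol. In the class as counted, 166 steps, this change of model moves the barrier by +0.6 kcal/mol in the median; +0.5 kcal/mol to +0.8 kcal/mol covers eight of ten steps; this step, itself counted, lies within that span. Turning to a further step of this class, its barrier in the conductor-like model of acetonitrile plus 0.6 kcal/mol stands for the one in the SMD model of acetonitrile; the margin that goes with the estimate is 0.2 kcal/mol, the span's greatest distance from the median; what the margin covers is the shift's spread among the counted steps, not a model's error. Worked through for this step, 12.4 kcal/mol plus 0.6 kcal/mol equals 13.0 kcal/mol; computed in the SMD model of acetonitrile, the barrier is 13.1 kcal/mol, so that 0.1 kcal/mol lies between the two, inside the margin; had nothing been added, 0.7 kcal/mol would lie between the two.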